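`C[S:8][O:7][C@H:3](c1cccnc1)[C:4]#[CH:6]`

As drawn, C3 carries four different groups: a hydrogen, a six-membered ring with one ring nitrogen, bonded through a ring carbon, the oxygen O7 and the alkyne carbon C4. In that nitrogen ring, one ring carbon separates the nitrogen from the carbon bonded to C3. C4 is joined by a triple bond to C6, a terminal carbon with one hydrogen. O7 is singly bonded to S8, and S8 bears a methyl group, so the reactant is a sulfenate ester of a propargylic alcohol. The reaction as drawn is `C[S:8][O:7][C@H:3](c1cccnc1)[C:4]#[CH:6]>>C[S@:8]([CH:6]=[C:4]=[CH:3]c1cccnc1)=[O:7]`. S8 and C6 stand at the two ends of the chain S8, O7, C3, C4, C6. In the product, S8 is bonded to the methyl carbon, to C6 and, by a double bond, to O7, so the product is a sulfoxide. C3, C4 and C6 now make up an allene with C4 at its centre. The nitrogen ring stays on C3 and the methyl group stays on S8. C3 has lost its oxygen, and the sulfur-oxygen unit now stands on C6. The tetrahedral centre at C3 is gone, and S8 is drawn with a defined configuration. At the saddle point of this step, the reacting atoms C3, C4, C6, S8 and O7 form a ring of five atoms, and the nitrogen ring and the methyl group stand on it as substituents. Energies are electronic, at B3LYP-D3(BJ)/def2-SVP; the barrier is counted from the minimum at the reactant end of the path; each number in a solvent rests on single points at the gas-phase geometries and is set against the gas phase; 0.5 kcal/mol or less counts as about the same. The calculation gives the step a barrier of 17.9 kcal/mol in the gas phase. For acetonitrile, the conductor-like model lowers the barrier by 0.4 kcal/mol; SMD lowers it by 0.6 kcal/mol: the first counts as about the same as in the gas phase. For toluene, the conductor-like model lowers the barrier by 0.1 kcal/mol; SMD lowers it by 0.5 kcal/mol: both count as about the same as in the gas phase. In the conductor-like model the barrier comes out about the same in acetonitrile and in toluene: 0.3 kcal/mol apart. The charges are IAO charges. The labelled atoms are, as drawn, C3, C4, C6, O7 and S8: C6-S8 forms, C3-O7 breaks, C4-C3 rises to a double bond, O7-S8 rises to a double bond, and C6-C4 passes from a triple to a double bond. At the transition state the labelled atoms bear 0.42 e more charge, signs aside, than at the reactant end of the path. In every 100 steps computed alike whose labelled atoms bear over 0.10 e more charge, signs aside, at the transition state, acetonitrile in the conductor-like model lowers the barrier in 64, raises it in 16 and leaves it about the same in 20: this step belongs to the 20 with about the same barrier; in SMD acetonitrile lowers this step's barrier.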